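`C[N:2]=[N+:4]=[N-:9].CC(=O)O[CH:1]=[CH2:8]>>CC(=O)O[C@H:1]1[N:2](C)[N:4]=[N:9][CH2:8]1`

`Clc1cccc([N:2]=[N+:4]=[N-:9])c1.CC(=O)O[CH:1]=[CH2:8]>>CC(=O)O[C@H:1]1[N:2](c2cccc(Cl)c2)[N:4]=[N:9][CH2:8]1`

The pair shown is made of two reactions of a single class: each time, from left to right as drawn, a 1,3-dipolar cycloaddition of an azide to an alkene.

Both reactions use the same alkene, which carries an acetoxy group on C1 and ends in a methylene carbon, C8, and the same chain of three azide nitrogens, N2, N4 and N9. The left-hand side of each reaction holds two separate molecules: the alkene and an organic azide, which is methyl azide in the methyl member and 3-chlorophenyl azide in the 3-chlorophenyl member. In the azide as drawn, N4 has a positive formal charge and N9 a negative one. The right-hand side of each reaction holds one neutral molecule with a five-membered ring made of C1, N2, N4, N9 and C8. Two bonds are new on that side: N2-C1 and N9-C8. No connection between two atoms is gone. C1-C8 drops to a single bond, N2-N4 drops to a single bond, and the formal charges on N4 and N9 are gone. The one group changed from one member to the other is the group on N2: a methyl group in the methyl member, a 3-chlorophenyl group in the 3-chlorophenyl member. On both sides of each reaction this group is bound through a carbon atom directly to N2, an atom whose bonds change. The chlorine of the 3-chlorophenyl group stands further off, on a ring carbon meta to the carbon attached to N2.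

A reaction energy is, for both members, the difference between the separate, relaxed molecules of the two sides, left-hand side subtracted from right-hand side; two reaction energies within 1.0 kcal/mol of each other are too close to call; otherwise the more negative one is named as the lower; the structures of reactants and products were optimised once, at B3LYP-D3(BJ)/def2-SVP, and both levels use them; gas phase and electronic energy are common to the four reaction energies. At B3LYP-D3(BJ)/def2-SVP, -32.3 kcal/mol is computed as the reaction energy of the methyl member, -31.6 kcal/mol as that of the 3-chlorophenyl member; neither is named as the lower, since 0.7 kcal/mol is too close to call. The reaction energies at B3LYP-D3(BJ)/def2-TZVP are -26.1 kcal/mol (the methyl member) and -24.9 kcal/mol (the 3-chlorophenyl member); the two differ by 1.2 kcal/mol, with the methyl member the lower. The difference, the 3-chlorophenyl member's reaction energy less the methyl member's, is itself a reaction energy: that of a formal exchange, the 3-chlorophenyl member's reaction run forwards and the methyl member's run backwards. From B3LYP-D3(BJ)/def2-SVP to B3LYP-D3(BJ)/def2-TZVP, +6.2 kcal/mol is the shift of the methyl member's reaction energy and +6.7 kcal/mol that of the 3-chlorophenyl member's; with its sign, the difference is +0.7 kcal/mol before and +1.2 kcal/mol after the change, 0.5 kcal/mol apart. In this class, where 837 pairs of 758 reactions are counted, the median shift of a reaction energy is 6.8 kcal/mol in size, the median change of a difference 0.5 kcal/mol; eight in ten differences change by 1.0 kcal/mol or less; a lower member is named at B3LYP-D3(BJ)/def2-SVP in 574 pairs; at B3LYP-D3(BJ)/def2-TZVP that member stays lower in 490, gives way in 1, and the call is too close in 83; this pair is one of the pairs counted for the class. In the case of one more pair from this class, carry the difference at B3LYP-D3(BJ)/def2-SVP over unchanged; eight times out of ten the difference at B3LYP-D3(BJ)/def2-TZVP lies within 1.0 kcal/mol of that; the lower member stays the lower in 490 of 574 pairs that can be ranked; one reaction energy alone shifts by 6.8 kcal/mol in the median, at least double the 0.5 kcal/mol of a difference; what is measured is the change of level, not the error of either level. This pair: a change of 0.5 kcal/mol in the difference, within the 1.0 kcal/mol that covers eight pairs in ten; and a ranking is possible at B3LYP-D3(BJ)/def2-TZVP (the methyl member lower) but not at B3LYP-D3(BJ)/def2-SVP.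

How often such an estimate holds was counted on some computed cases of the class; for further cases it may hold less often.

The reaction energies are better taken from ωB97M-V/def2-TZVP, which on the same geometries gives -36.1 kcal/mol for the methyl member and -34.8 kcal/mol for the 3-chlorophenyl member.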